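The reactant `C[C:6](O)([OH:8])[O:3][CH:1]=O` carries four groups on C6: a methyl group, two hydroxyl groups, one of them O8, and the bridging oxygen O3. O3 joins C6 to the formyl carbon C1, which bears one hydrogen and a doubly bonded oxygen. The products are `C[C:6](O)=[O:3]` and `O=[CH:1][OH:8]`. Reading the labels across the arrow shows what has to happen. The hydroxyl oxygen O8 leaves C6 and ends on the formyl carbon. C6-O8 breaks and C1-O8 forms. The bridge is cut on the formyl side. C1-O3 breaks. O3 stays with C6. In the drawn structures C6-O3 rises to a double bond and becomes the carbonyl group of the acid that keeps the methyl group. O8 keeps its hydrogen throughout. The hydroxyl group moves as a whole. At the saddle point the reacting atoms C1, O3, C6 and O8 form a ring of four atoms.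

How high is the barrier of such an exchange through a four-membered ring, and how much does the number move when the same stationary points are evaluated with other functionals and another basis set? The convention comes before any energy: the level is B3LYP-D3(BJ)/def2-SVP in the gas phase and the energies are given in electronic energy, unless something else is named; a barrier is counted from the minimum at the reactant end of the path. The saddle point and the minima on both sides were optimised there, and each other level is a single point on those geometries. As for the climb, on the geometries optimised at B3LYP-D3(BJ)/def2-SVP, the saddle point's and those of the minima on both sides, the barrier in electronic energy above the minimum at the reactant end of the path in the gas phase comes to 44.4 kcal/mol at B3LYP/def2-SVP, 48.1 kcal/mol at M06-2X/def2-TZVP, 44.9 kcal/mol at ωB97M-V/def2-TZVP and 44.4 kcal/mol at B3LYP-D3(BJ)/def2-SVP.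

The reaction energies are a separate question. At the geometry's own level the calculation gives a reaction energy of -12.3 kcal/mol in electronic energy between the minima at the two ends of the path at B3LYP-D3(BJ)/def2-SVP in the gas phase. The same functional taken by itself gives a reaction energy of -14.2 kcal/mol in electronic energy between the minima at the two ends of the path at B3LYP/def2-SVP//B3LYP-D3(BJ)/def2-SVP in the gas phase. The next functional in the series gives a reaction energy of -7.1 kcal/mol in electronic energy between the minima at the two ends of the path at M06-2X/def2-TZVP//B3LYP-D3(BJ)/def2-SVP in the gas phase. The third gives a reaction energy of -9.1 kcal/mol in electronic energy between the minima at the two ends of the path at ωB97M-V/def2-TZVP//B3LYP-D3(BJ)/def2-SVP in the gas phase.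

What remains is the shift of the barrier against the geometry's own level, in the same order of levels. For the dispersion term, at B3LYP-D3(BJ)/def2-SVP, in electronic energy, the D3(BJ) dispersion term moves the barrier, counted from the minimum at the reactant end of the path, by 0.1 kcal/mol, which counts as about the same. For the second functional, going from B3LYP-D3(BJ)/def2-SVP to M06-2X/def2-TZVP//B3LYP-D3(BJ)/def2-SVP, in electronic energy in the gas phase, raises the barrier, counted from the minimum at the reactant end of the path, by 3.7 kcal/mol. For the third, going from B3LYP-D3(BJ)/def2-SVP to ωB97M-V/def2-TZVP//B3LYP-D3(BJ)/def2-SVP, in electronic energy in the gas phase, moves the barrier, counted from the minimum at the reactant end of the path, by 0.5 kcal/mol, which counts as about the same.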